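Look first at what sits around the reacting atoms in `C=[C:5](C)[CH2:1][C:8](=[O:4])[NH2:2]`. C5 is an alkene carbon that carries a methyl group, a terminal methylene partner and the methylene C1. C1 is bonded to the carbonyl carbon C8, and C8 carries the oxygen O4 and the amino nitrogen N2. You have an amide whose carbon chain holds a branched alkene.

What has to change to reach `[CH2:1]=[C:8]=[O:4]` and `C=[C:5](C)[NH2:2]`? Read it off the drawings. C5-N2 forms. C1-C5 breaks. C8-N2 breaks. C1-C8 rises to a double bond. The atoms C1, C5, N2 and C8 make a ring of four at the saddle point, and the nitrogen changes its carbon partner from C8 to C5.

What would you guess from the structures alone? A forecaster who saw no numbers reasoned that a four-centre exchange of this kind would allow only a poor flow of electrons and expected the barrier to be high. The forecaster thought that the methyl group on C5 would help positive character there only a little. It reasoned that giving up the amide's delocalisation would cost energy as C8-N2 stretched. The forecaster judged that the two products would lie well above the amide. For the geometry, the forecaster expected C8-N2 to be well stretched, since it thought the amide character would have to be surrendered before nitrogen could engage C5. The forecaster expected C5-N2 to be still long, and it guessed that the cleavage of C8-N2 would be further along than the making of C5-N2.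

Now to the saddle point itself. How long are the three bonds of the exchange? The calculation gives 1.69 Å for C5-N2 and 1.91 Å for C1-C5 and 1.55 Å for C8-N2 at the transition state. On the new bond to nitrogen: the forecast of 2.05 Å for C5-N2 came out 0.36 Å too long. On the old one: the forecast of 1.85 Å for C8-N2 came out 0.30 Å too long.

Lengths are one reading; bond orders are another. A word on definitions: the bond orders are of Wiberg's kind, in the IAO basis and the charges are IAO charges, at B3LYP-D3(BJ)/def2-SVP on the data set's geometries. How far has each bond come? The calculation finds that C5-N2 stands at 58% of its change in bond order at the transition state, that C1-C5 stands at 44% of its change in bond order, and that C8-N2 stands at 35% of its change in bond order. For the group of three, the three forming and breaking bonds have made 45% of their change in bond order on average. The blind forecast that C8-N2 would be further along than C5-N2 at the transition state is one that the numbers lean against: they put C5-N2 ahead, though not by enough on every measure for a firm call. Where does that place the saddle point between the two sides? In the calculation, this is a central transition state. And where does the charge sit in the four-membered ring? The calculation finds C1 with a charge of -0.43 e at the transition state and C8 with a charge of 0.43 e.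

Only now do you need energies. The convention: the level is B3LYP-D3/TZVP in the gas phase and the energies are given in electronic energy, unless something else is named; a barrier is counted from the reactant as the data set optimised it on its own. The energies are the RGD1 data set's own, at B3LYP-D3/TZVP; the set assigned the saddle point to this reaction with a trained classifier and reports no path followed from it at a DFT level; bond orders and charges are ours, at B3LYP-D3(BJ)/def2-SVP on the data set's geometries. How high is the climb? The calculation gives a 93.8 kcal/mol barrier in electronic energy at B3LYP-D3/TZVP in the gas phase (above the reactant as the data set optimised it on its own). Against that number, the blind forecast of 62.0 kcal/mol for the barrier in electronic energy at B3LYP-D3/TZVP in the gas phase (above the reactant as the data set optimised it on its own) came out 31.8 kcal/mol too low. How do the two sides compare? The calculation gives a reaction energy of 37.6 kcal/mol in electronic energy at B3LYP-D3/TZVP in the gas phase (between the molecules of the two sides, each as the data set optimised it on its own). And for the way back, ketene and the enamine face a reverse barrier of 56.2 kcal/mol in electronic energy at B3LYP-D3/TZVP in the gas phase (above the separate products, each as the data set optimised it on its own).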